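Two groups stand on the reacting atoms of `CO/[CH:9]=[CH:7]/[CH:8]=[CH2:2].N#C[C:1]#[CH:3]>>CO[C@H:9]1[CH:7]=[CH:8][CH2:2][CH:3]=[C:1]1C#N`: a methoxy group on C9 and a cyano group on C1. As drawn, from left to right, this step is a Diels-Alder reaction with an alkyne as the dienophile. The diene `[CH2:2]=[CH:8]/[CH:7]=[CH:9]/OC` is an open chain of four carbon atoms, with the double bonds C7-C9 and C2-C8 joined through the single bond C8-C7. C9, one end of that chain, carries one hydrogen and the oxygen of the methoxy group; C2, the other end, is a methylene end with two hydrogens. C7 and C8, the inner atoms, carry one hydrogen each and no further group. The dienophile `[CH:3]#[C:1]C#N` is a chain with the triple bond C3-C1 at one end: C3 carries one hydrogen and C1 the carbon of the cyano group. The triple bond within the cyano group and the bonds of the methoxy group stand outside the changes. Two bonds form: C2-C3 joins the methylene end to the hydrogen-bearing alkyne carbon, and C9-C1 joins the methoxy-bearing carbon to the cyano-bearing one. C7-C9 and C2-C8 each drop to a single bond, C8-C7 rises to a double bond, and C3-C1, triple in the alkyne, is double in the product. At the saddle point the reacting atoms C2, C3, C1, C9, C7 and C8 form a ring of six atoms. The product `CO[C@H:9]1[CH:7]=[CH:8][CH2:2][CH:3]=[C:1]1C#N` holds a new six-membered carbon ring, in which C9 bears the methoxy group and one hydrogen at a drawn stereocentre, C1 bears the cyano group, and C2 is a ring methylene. Electronic energies in the gas phase, barriers from the separated molecules; both levels on geometries from B3LYP-D3(BJ)/def2-SVP. This step's barrier reads 9.2 kcal/mol at B3LYP-D3(BJ)/def2-SVP and 17.0 kcal/mol at ωB97M-V/def2-TZVP, a move by +7.8 kcal/mol. The class's own record, 78 steps computed alike: a median move of +5.5 kcal/mol, eight of ten from +3.9 kcal/mol to +7.8 kcal/mol: this step lies at the upper edge of that span. A next step of this class computed alike: its barrier at B3LYP-D3(BJ)/def2-SVP plus the class's median, give or take 2.3 kcal/mol, is what to expect at ωB97M-V/def2-TZVP: it held in eight of ten or more of these steps. For this step the sum is 14.7 kcal/mol and the barrier at ωB97M-V/def2-TZVP 17.0 kcal/mol: 2.3 kcal/mol apart, within the allowance; taken as it is, the barrier at B3LYP-D3(BJ)/def2-SVP misses that at ωB97M-V/def2-TZVP by 7.8 kcal/mol; this step is itself among the 78 steps counted.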